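`N#[C:8][NH:5]O[CH:3]=[O:9]`

Look with me at the ring of atoms in which the bonds change: C3, O9, C8 and N5. At the saddle point these reacting atoms form a ring of four. Here is the step as drawn: `N#[C:8][NH:5]O[CH:3]=[O:9]>>N#[C:8][O:9][C@H:3]1O[NH:5]1`.

What do the structures tell you? In the reactant `N#[C:8][NH:5]O[CH:3]=[O:9]` the cyano carbon C8 hangs on the nitrogen N5, and N5 is linked through an oxygen to the formyl carbon C3, which carries the carbonyl oxygen O9. In the product `N#[C:8][O:9][C@@H:3]1[NH:5]O1` the cyano group sits on O9. That means N5-C8 breaks and C8-O9 forms. What happens to the nitrogen that has given up its cyano group? N5-C3 forms, and this new bond closes a small ring of carbon, oxygen and nitrogen in the product. The carbonyl bond C3-O9 drops to a single bond. Two bonds form and one breaks, all in the same step, and the cyano group is handed across from nitrogen to oxygen.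

Where do the geometries come from? The saddle point and the minima on both sides were optimised at B3LYP-D3(BJ)/def2-SVP; the other levels are single points on those geometries. Two questions are open. How high is the barrier at each level? And how does the number differ between this level and the others?

Before any energy, fix the convention: what follows is electronic energy at B3LYP-D3(BJ)/def2-SVP in the gas phase wherever nothing else is named, with each barrier counted from the minimum at the reactant end of the path.

Now the barriers. For this transfer of the cyano group, on the geometries optimised at B3LYP-D3(BJ)/def2-SVP, the saddle point's and those of the minima on both sides, the barrier in electronic energy above the minimum at the reactant end of the path in the gas phase comes to 83.7 kcal/mol at B3LYP-D3(BJ)/def2-SVP, 84.1 kcal/mol at B3LYP/def2-SVP, 79.2 kcal/mol at M06-2X/def2-TZVP and 79.2 kcal/mol at ωB97M-V/def2-TZVP.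

What about the energy between the two ends of the path? At the geometry's own level you find a 32.4 kcal/mol reaction energy in electronic energy between the minima at the two ends of the path at B3LYP-D3(BJ)/def2-SVP in the gas phase. With the dispersion term left out, the calculation gives a 32.4 kcal/mol reaction energy in electronic energy between the minima at the two ends of the path at B3LYP/def2-SVP//B3LYP-D3(BJ)/def2-SVP in the gas phase. Next comes a 25.6 kcal/mol reaction energy in electronic energy between the minima at the two ends of the path at M06-2X/def2-TZVP//B3LYP-D3(BJ)/def2-SVP in the gas phase. Then there is a 27.9 kcal/mol reaction energy in electronic energy between the minima at the two ends of the path at ωB97M-V/def2-TZVP//B3LYP-D3(BJ)/def2-SVP in the gas phase.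

Now you can turn to the shifts against the geometry's own level, in the same order of levels. What does the dispersion term do here? The answer: at B3LYP-D3(BJ)/def2-SVP, in electronic energy, the D3(BJ) dispersion term moves the barrier, counted from the minimum at the reactant end of the path, by 0.4 kcal/mol, which counts as about the same. For the next level, in electronic energy in the gas phase, the change from B3LYP-D3(BJ)/def2-SVP to M06-2X/def2-TZVP//B3LYP-D3(BJ)/def2-SVP lowers the barrier, counted from the minimum at the reactant end of the path, by 4.5 kcal/mol. And for the remaining one, in electronic energy in the gas phase, the change from B3LYP-D3(BJ)/def2-SVP to ωB97M-V/def2-TZVP//B3LYP-D3(BJ)/def2-SVP lowers the barrier, counted from the minimum at the reactant end of the path, by 4.5 kcal/mol.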